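The bonds that have to break and the bonds that rise to a double bond stand in `C1CC[C:5]2(C1)[O:3][O:4][O:6][CH2:1]2>>[O:6]=[CH2:1].C1CC[C:5](=[O+:3][O-:4])C1`: C5-C1 and O4-O6 break, while C5-O3 and O6-C1 each rise to a double bond. As drawn, from left to right, this step is a cycloreversion of a primary ozonide to a carbonyl oxide and a carbonyl compound. The reactant, `C1CC[C:5]2(C1)[CH2:1][O:6][O:4][O:3]2`, is a spiro compound, with C5 as the atom shared by two five-membered rings. One ring is a carbocycle of C5 and four methylene carbons. The other ring is made up of C5, O3, O4, O6 and C1. In this second ring, three oxygen atoms form an unbranched chain: O3 is bound to O4, and O4 is bound to O6. The two ends of the chain are attached to C5 and C1, and these two carbons are directly bonded to each other. C5 carries no hydrogen; its four neighbours are O3, C1 and two methylene carbons of the carbocycle. C1 is itself a methylene carbon, with two hydrogens, O6 and C5 as its neighbours. Every bond in the reactant is drawn single, and no atom carries a formal charge.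

The two bonds that break divide the oxygen-containing ring into a unit of two atoms, C1 and O6, and a unit of three atoms, C5, O3 and O4. None of the bonds of the carbocycle is among those that change. The carbonyl compound `[CH2:1]=[O:6]` is a new molecule with a carbon-oxygen double bond, and C1 bears its two hydrogens and O6. In the carbonyl oxide `[O-:4][O+:3]=[C:5]1CCCC1`, C5 bears a double bond to O3 within the intact carbocycle, O3 carries a formal positive charge, and O4 is now a terminal oxygen with a formal negative charge.

Both barriers count from the reactant at its lowest located minimum, at B3LYP-D3(BJ)/def2-SVP, with geometries and harmonic frequencies of that level, as an ideal gas at 298.15 K and 1 atm; in this class one molecule passes through the saddle point. The Gibbs free energy of activation is the electronic barrier plus the changes in zero-point energy and thermal enthalpy, plus the entropy term, which is minus the temperature times the change in entropy. The barrier goes from 13.9 kcal/mol in electronic energy to 12.5 kcal/mol in free energy: by -1.4 kcal/mol. 32 reactions counted for the class: a median correction of -2.1 kcal/mol, four in five between -2.5 kcal/mol and -1.6 kcal/mol; here it lies over that range. Among these reactions a correction of -2.1 kcal/mol brought the electronic barrier to the one in free energy, within a margin of 0.5 kcal/mol, in at least four cases in five. For this reaction the median correction gives 11.8 kcal/mol, the computed barrier 12.5 kcal/mol: a gap of 0.7 kcal/mol, outside the margin.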